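At the saddle point of `COC(=O)[CH:1]=[N+:4]=[N-:7].C1[CH:2]=[CH:8]1>>COC(=O)[C@@H:1]1[N:4]=[N:7][C@@H:8]2C[C@H:2]12` the reacting atoms form a ring of five atoms: C1, N4, N7, C8 and C2. As drawn, from left to right, this step is a 1,3-dipolar cycloaddition of a diazo compound to an alkene.

The diazo compound is methyl diazoacetate, `COC(=O)[CH:1]=[N+:4]=[N-:7]`. C1 carries one hydrogen and the methyl ester group, and it is drawn with a double bond to N4. N4 is the middle atom of the diazo unit and carries a formal plus charge. It is joined by a double bond to N7, the end nitrogen, which carries a formal minus charge. The alkene is cyclopropene, `C1[CH:2]=[CH:8]1`. Its three-membered ring consists of C2, C8 and a methylene carbon. C2 and C8 each carry one hydrogen and share the double bond, and neither bears a substituent outside the ring.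

Two bonds form. The new bond C1-C2 joins the ester-bearing carbon of the diazo compound to one alkene carbon, and the new bond N7-C8 joins the end nitrogen to the other alkene carbon. C1-N4 drops to a single bond, and C2-C8 drops to a single bond.

The product, `COC(=O)[C@@H:1]1[N:4]=[N:7][C@@H:8]2C[C@H:2]12`, has a new five-membered ring made of C1, N4, N7, C8 and C2, and this ring shares the C2-C8 bond with the three-membered ring. N4 and N7 carry no formal charge and are drawn with a double bond between them inside the new ring. C1 bears the ester group, a hydrogen, N4 and C2, and the drawing gives defined stereocentres at C1, C2 and C8.

Both barriers count from the separated molecules, at B3LYP-D3(BJ)/def2-SVP in the gas phase, with geometries and harmonic frequencies of that level; in this class two molecules meet at the saddle point. Vibrations keep half a quantum each even at absolute zero: the zero-point energy; its change on the way to the saddle point goes into the barrier. In electronic energy 8.2 kcal/mol, with zero-point energy 9.5 kcal/mol: this reaction's correction comes to +1.3 kcal/mol. Four in five of 641 counted reactions of the class show a correction from +1.2 kcal/mol to +2.0 kcal/mol, median +1.6 kcal/mol. What to try on a further reaction of the class: add 1.6 kcal/mol, allow a margin of 0.4 kcal/mol; at least four cases in five stayed inside that. This reaction's own sum, 9.8 kcal/mol, misses the computed 9.5 kcal/mol by 0.3 kcal/mol: inside the margin.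

How often such an estimate holds was counted on some computed cases of the class; for further cases it may hold less often.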